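At the reactant end of the path, before any bond has started to change, all the atoms still belong to one molecule, `COc1cccc([C@:4]2(C)[CH2:2][C:6](=O)[O:1]2)c1`. The reaction as drawn is `COc1cccc([C@:4]2(C)[CH2:2][C:6](=O)[O:1]2)c1>>COc1cccc([C:4](C)=[O:1])c1.O=[C:6]=[CH2:2]`. As drawn, from left to right, this step is a [2+2] cycloreversion of a beta-lactone to a ketene and a carbonyl compound.

The ring of this beta-lactone is four-membered, with three carbons and one oxygen. Going round it from the oxygen, O1 is bonded to the carbonyl carbon C6, C6 to the methylene carbon C2, C2 to C4, and C4 back to O1. C6 carries a carbonyl oxygen outside the ring and no hydrogen, and with O1 it makes up the ester group of the lactone. C2 carries two hydrogens and no other group. C4 is the substituted end of the ring: it carries a methyl group and an aryl group, a benzene ring with a methoxy group meta to the point of attachment. With O1 and C2, that makes four different groups on C4, and the structure is drawn with a defined configuration at that carbon.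

Two bonds of the ring break, C2-C4 and O1-C6. They stand opposite each other in the ring, so the ring comes apart into two fragments of two ring atoms each. One fragment holds C4 and O1, still bonded to each other, with the methyl and aryl groups still on C4. There, C4-O1 rises to a double bond, and the fragment leaves as the methyl aryl ketone `COc1cccc([C:4](C)=[O:1])c1`. The other fragment holds C2 and C6, with the carbonyl oxygen still on C6. There, C2-C6 rises to a double bond, and the fragment leaves as the ketene `C=C=O`. No hydrogen moves, and no atom outside the four ring atoms changes its bonding partners. C4 ends up with three groups around it in place of four, and neither product has a stereocentre.

Counted from the minimum at the reactant end of the path, the energies are electronic, at B3LYP-D3(BJ)/def2-SVP in the gas phase; how far a bond has come is measured by the share made of its change in Wiberg bond order from end to end of the path. The barrier comes to 45.5 kcal/mol, the reaction energy to +19.5 kcal/mol. At the saddle point C2-C4 measures 2.42 Å (bond order 0.30) and O1-C6 measures 1.57 Å (bond order 0.65). The 143 steps of its class, computed alike, have a median of 62% for how far the two breaking bonds have come at the saddle point, and eight of ten lie between 55% and 68%; here it is 54% on the mean: this step lies at the lower edge of that span, within a point of its end. These steps split at their median reaction energy, +25.4 kcal/mol: the less uphill half has its saddle points at a median of 57%, the other half at 65%: in this class the bonds have come less far at the saddle points of the less uphill steps; this step is of the less uphill half. Three classes computed alike, in the order of their median reaction energies, each with that median and with the median of how far the bonds have come at its saddle points: 274 steps of the kind a retro-Diels-Alder loss of dinitrogen from a 3,6-dihydropyridazine to a diene: -31.5 kcal/mol, 38%; 342 steps of the kind a [2+2] cycloaddition of a ketene with a carbonyl compound to a beta-lactone: -30.7 kcal/mol, 34%; this step's own class, 143 steps: +25.4 kcal/mol, 62%. On a next step of this step's class allow for 7 points to either side of the class's median: eight of ten or more of its steps lie within that; less far the less uphill that next step is. For steps of this kind the more reliable ωB97M-V/def2-TZVP puts the barrier about 5 kcal/mol higher than B3LYP-D3(BJ)/def2-SVP does, which would make it about 50 kcal/mol for this step.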